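Student: How high is the barrier of this ring opening, and what does each level of theory make of it?

Tutor: Let us begin with the reactant, `C1[N:1]([NH2:3])[CH:6]1[CH:4]=[O:5]`. It holds a ring of three atoms, and the ring nitrogen N1 carries an amino group, N3 with its hydrogen H3. The ring carbon C6, bonded to N1, carries the aldehyde group, C4 with its oxygen O5. Now the product, `[H]/[N:3]=[N:1]\C/[CH:6]=[CH:4]\[OH:5]`. There the former H3 sits on O5, and the small ring is open. Reading one drawing against the other, O5-H3 forms, N3-H3 breaks and C6-N1 breaks. Along with that, N1-N3 rises to a double bond, C4-C6 rises to a double bond, and C4-O5 drops to a single bond. Follow the atoms round: N1, N3, H3, O5, C4, C6 and back to N1. At the saddle point these reacting atoms form a ring of six atoms.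

The saddle point and the minima on both sides of it were optimised at B3LYP-D3(BJ)/def2-SVP; every other level is a single point on those geometries. Two things are open. How high is the barrier at the geometry's own level, and what do the other levels give for it? A convention comes before any number: energies are given in electronic energy at B3LYP-D3(BJ)/def2-SVP in the gas phase, unless something else is named, and a barrier is counted from the minimum at the reactant end of the path.

For the hydrogen shift with ring opening, the calculation finds that on the geometries optimised at B3LYP-D3(BJ)/def2-SVP, the saddle point's and those of the minima on both sides, the barrier in electronic energy above the minimum at the reactant end of the path in the gas phase comes to 22.5 kcal/mol at B3LYP-D3(BJ)/def2-SVP, 23.3 kcal/mol at B3LYP/def2-SVP and 29.0 kcal/mol at ωB97M-V/def2-TZVP.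

What about the reaction energy between the two minima? At the geometry's own level the step has a -5.8 kcal/mol reaction energy in electronic energy between the minima at the two ends of the path at B3LYP-D3(BJ)/def2-SVP in the gas phase. The same functional with the dispersion term left out yields a -6.0 kcal/mol reaction energy in electronic energy between the minima at the two ends of the path at B3LYP/def2-SVP//B3LYP-D3(BJ)/def2-SVP in the gas phase. The third level returns a -5.3 kcal/mol reaction energy in electronic energy between the minima at the two ends of the path at ωB97M-V/def2-TZVP//B3LYP-D3(BJ)/def2-SVP in the gas phase.

Now the shifts of the barrier against the geometry's own level, in the same order. As for the dispersion term, at B3LYP-D3(BJ)/def2-SVP, in electronic energy, the D3(BJ) dispersion term moves the barrier, counted from the minimum at the reactant end of the path, by 0.8 kcal/mol, which counts as about the same. For the third level, going from B3LYP-D3(BJ)/def2-SVP to ωB97M-V/def2-TZVP//B3LYP-D3(BJ)/def2-SVP, in electronic energy in the gas phase, raises the barrier, counted from the minimum at the reactant end of the path, by 6.5 kcal/mol.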